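Look at the drawing with me: `O=c1o[cH:9][cH:3][cH:6][c:5]1F.[CH:8]#[CH:1]>>O=C1O[C@H:9]2[CH:3]=[CH:6][C@:5]1(F)[CH:8]=[CH:1]2`. What sits on the reacting atoms? C5 carries the fluorine and is bonded to the ring carbonyl carbon. C9 carries one hydrogen and is bonded to the ring oxygen. C8 and C1, the two carbons of acetylene, carry one hydrogen each and nothing else. Which bonds must form? You can read them straight off the product: C5-C8 and C9-C1. In that product, C3-C6 and C8-C1 are drawn as double bonds.

As drawn, from left to right, this step is a Diels-Alder reaction of a 2-pyrone with an alkyne.

Now, what would you guess from these structures alone? The forecaster reasoned that the ring would have to give up its delocalization through the oxygen and the carbonyl. The forecaster thought that C5 would cost energy as a bridgehead carrying both the fluorine and the carbonyl. It argued that acetylene would be a poor partner with no activating group. The forecaster concluded that all this should push the barrier upward. And the energy of the whole step? The forecaster reasoned that the new sigma bonds should make the step clearly favourable, but that the lost delocalization and the bicyclic product should take back part of the gain.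

So how high is the barrier? Unless something else is named, an energy here is an electronic energy at ωB97M-V/def2-TZVP on geometries from B3LYP-D3(BJ)/def2-SVP in the gas phase, and a barrier is counted from the separated molecules. The calculation arrives at a barrier of 21.3 kcal/mol in electronic energy above the separated molecules at ωB97M-V/def2-TZVP//B3LYP-D3(BJ)/def2-SVP in the gas phase. The blind forecast of 28.0 kcal/mol for the barrier in electronic energy above the separated molecules at ωB97M-V/def2-TZVP//B3LYP-D3(BJ)/def2-SVP in the gas phase came out 6.7 kcal/mol too high.

What do other levels give for the same saddle point? Keeping the structures of the saddle point and of the minima on both sides as B3LYP-D3(BJ)/def2-SVP gave them, the barrier in electronic energy above the separated molecules in the gas phase is 17.4 kcal/mol at B3LYP-D3(BJ)/def2-SVP, 16.5 kcal/mol at B3LYP-D3(BJ)/6-31G(d), 21.1 kcal/mol at M06-2X/def2-TZVP, 20.7 kcal/mol at ωB97X-D/def2-SVP and 21.3 kcal/mol at ωB97M-V/def2-TZVP. How far does each one move the number away from the level of the geometry? Take them one at a time. In electronic energy in the gas phase, the change from B3LYP-D3(BJ)/def2-SVP to B3LYP-D3(BJ)/6-31G(d)//B3LYP-D3(BJ)/def2-SVP moves the barrier, counted from the separated molecules, by 0.9 kcal/mol, which counts as about the same. Next, in electronic energy in the gas phase, the change from B3LYP-D3(BJ)/def2-SVP to M06-2X/def2-TZVP//B3LYP-D3(BJ)/def2-SVP raises the barrier, counted from the separated molecules, by 3.7 kcal/mol. And finally, in electronic energy in the gas phase, the change from B3LYP-D3(BJ)/def2-SVP to ωB97X-D/def2-SVP//B3LYP-D3(BJ)/def2-SVP raises the barrier, counted from the separated molecules, by 3.3 kcal/mol.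

Where does the step lead you? The path ends with a reaction energy in electronic energy between the minima at the two ends of the path at ωB97M-V/def2-TZVP//B3LYP-D3(BJ)/def2-SVP in the gas phase that comes to -37.5 kcal/mol. The calculation also has a reaction energy in electronic energy between the minima at the two ends of the path at B3LYP-D3(BJ)/def2-SVP in the gas phase that comes to -33.6 kcal/mol. The step further shows a reaction energy in electronic energy between the separate, relaxed molecules of the two sides at ωB97M-V/def2-TZVP//B3LYP-D3(BJ)/def2-SVP in the gas phase that comes to -40.9 kcal/mol. The blind forecast of -29.0 kcal/mol for the reaction energy in electronic energy between the separate, relaxed molecules of the two sides at ωB97M-V/def2-TZVP//B3LYP-D3(BJ)/def2-SVP in the gas phase came out 11.9 kcal/mol too high.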